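Notes on one change. The alkene `[CH2:3]=[CH:6]C(N)=O` is common to both reactions: C6 carries the amide group and C3 is the bare methylene end. The azide is what varies. In `C[N:7]=[N+:2]=[N-:5]` a methyl group sits on N7, and in `[N-:5]=[N+:2]=[N:7]c1ccc([N+](=O)[O-])cc1` a 4-nitrophenyl group sits there, with the nitro group at the para position of the ring. Call these the methyl member and the 4-nitrophenyl member. N7 takes a new bond to C3, and N5, at the far end of the azide, takes a new bond to C6. C3-C6 drops to a single bond, and so does N7-N2. The product is a five-membered ring of N7, N2, N5, C6 and C3. The varied group therefore sits directly on an atom that gains a bond.

From the structures one would expect two effects to compete. The forecaster reasoned that the occupied orbital of the azide would pair with the vacant orbital of the alkene, and that this pairing alone would favour the methyl azide. The forecaster reasoned that the ring would make the 4-nitrophenyl azide easier to bend toward the transition state, and that the nitro group would amplify this. The forecaster judged that this distortion would decide the matter. It expected the 4-nitrophenyl azide to have the lower barrier, and it guessed a figure for the gap.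

Unless something else is named, an energy here is an electronic energy at ωB97M-V/def2-TZVP on geometries from B3LYP-D3(BJ)/def2-SVP in the gas phase, and a barrier is counted from the separated molecules. The blind forecast that the 4-nitrophenyl member would have the lower barrier does not hold: the barrier in electronic energy above the separated molecules at ωB97M-V/def2-TZVP//B3LYP-D3(BJ)/def2-SVP in the gas phase for the methyl member, 14.2 kcal/mol, is lower than that for the 4-nitrophenyl member, 16.0 kcal/mol. On the size of the gap, the blind forecast of 2.0 kcal/mol for the gap by which the 4-nitrophenyl member would lie below the other, both barriers taken in electronic energy above the separated molecules at ωB97M-V/def2-TZVP//B3LYP-D3(BJ)/def2-SVP in the gas phase, came out 3.8 kcal/mol too large. In the calculation, the barrier in electronic energy above the separated molecules at ωB97M-V/def2-TZVP//B3LYP-D3(BJ)/def2-SVP in the gas phase of the 4-nitrophenyl member lies 1.8 kcal/mol above that of the methyl member. At the level of the geometries, the barrier in electronic energy above the separated molecules at B3LYP-D3(BJ)/def2-SVP in the gas phase for the methyl member, 9.0 kcal/mol, and that for the 4-nitrophenyl member, 9.7 kcal/mol, are about the same.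

Now the two transition states. Start with N7-C3, the bond at the atom carrying the group. N7-C3 at the transition state of the 4-nitrophenyl member, 2.11 Å, is longer than that bond at the transition state of the methyl member, 2.05 Å. Then N5-C6, at the other end of the azide. N5-C6 at the transition state of the methyl member, 2.27 Å, is longer than that bond at the transition state of the 4-nitrophenyl member, 2.21 Å. Within each member, N5-C6 at the transition state of the methyl member, 2.27 Å, is longer than N7-C3, 2.05 Å, and N7-C3 at the transition state of the 4-nitrophenyl member, 2.11 Å, is shorter than N5-C6, 2.21 Å.

How far have the bonds come? The bond orders are of Wiberg's kind, in the IAO basis, at B3LYP-D3(BJ)/def2-SVP. N7-C3 and N5-C6 are about equally far along at the transition state of the 4-nitrophenyl member, and the two members are about the same in the share of its change in bond order that N7-C3 has made and the share of its change in bond order that N5-C6 has made, all at the transition state. The transition state is early in both members. For the products, the reaction energy in electronic energy between the separate, relaxed molecules of the two sides at ωB97M-V/def2-TZVP//B3LYP-D3(BJ)/def2-SVP in the gas phase for the methyl member, -33.7 kcal/mol, and that for the 4-nitrophenyl member, -33.8 kcal/mol, are about the same.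

Does the N5-C6 distance go along with the barrier in this pair?

In this pair the lower barrier in electronic energy above the separated molecules at ωB97M-V/def2-TZVP//B3LYP-D3(BJ)/def2-SVP in the gas phase goes with the longer N5-C6 distance at the transition state.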